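The forecaster could see the two structures and the bonds that change, and it could see no number of the calculation. It could see neither a length nor an energy. The reaction as drawn is `COC(=O)[c:9]1c(=O)o[cH:5][cH:7][cH:2]1.C[C:1]([N+](=O)[O-])=[CH2:4]>>COC(=O)[C@@:9]12C(=O)O[C@@H:5]([CH:7]=[CH:2]1)[C@@:1](C)([N+](=O)[O-])[CH2:4]2`.

The step drawn here, read from left to right, is a Diels-Alder reaction of a 2-pyrone with an alkene.

Partner A is `COC(=O)[c:9]1[cH:2][cH:7][cH:5]oc1=O`, which bears C2, C5, C7 and C9, and partner B is `[CH2:4]=[C:1](C)[N+](=O)[O-]`, which bears C1 and C4. The ring of partner A has six atoms, among them one oxygen. C9 carries the ester group and is bonded to the ring carbonyl carbon, while C5 is bonded to the ring oxygen. Between them runs the chain C9, C2, C7, C5. In partner B, C1 carries a methyl group and a nitro group, and C4 is a bare methylene end joined to it by the double bond. Two bonds form, C9-C4 and C5-C1.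

What should these two bonds look like at the transition state? The forecaster pictured C4 as the carbon most polarized by the nitro group, and it reasoned that this open methylene end should bond readily. The forecaster reasoned that the two groups on C1 would hold C5-C1 back. It argued that negative character gathering at the nitro-bearing carbon would do the same. The forecaster expected C5-C1 to be clearly longer than C9-C4 at the transition state.

What height should the barrier have? The forecaster judged both partners to be electron-poor, and it expected the orbital pairing to be only fair. It reasoned that making two quaternary centres at once would add repulsion. Against that, the forecaster argued that a fairly reactive pyrone and a nitro group activating the alkene should help. The forecaster concluded that these factors should balance at a single figure for the enthalpy barrier.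

Where on the path should the transition state stand? The forecaster judged that the geometry would be roughly midway in overall progress. It concluded that the transition state would be central.

Now the saddle point itself, and its two new bonds. The optimised structure has C9-C4 at 2.14 Å at the transition state. The forecast of 2.12 Å for C9-C4 was 0.02 Å too short, which counts as a hit. On the oxygen-bearing side, the calculation places C5-C1 at 2.22 Å. The forecast of 2.50 Å for C5-C1 was 0.28 Å too long. The product end of the path has C9-C4 at 1.56 Å at the product end of the path and C5-C1 at 1.56 Å.

How many stages does the path have? The path has a single stage.

How far have the bonds come at the saddle point? By bond order is meant the Wiberg bond order in the IAO basis, by charge the IAO charge, at B3LYP-D3(BJ)/def2-SVP. The two new bonds stand at a C9-C4 bond order of 0.43 at the transition state and a C5-C1 bond order of 0.35. In the drawn product C2-C7 is a double bond, and C9-C2, C7-C5 and C4-C1 are single bonds. The same saddle point holds a C2-C7 bond order of 1.52 at the transition state, a C9-C2 bond order of 1.28 and a C7-C5 bond order of 1.34, and partner B contributes a C4-C1 bond order of 1.38. C9-C4 has made 45% of its change in bond order, and C5-C1 has made 37% of its change in bond order. On average the two forming bonds stand at 41% of their change in bond order. The blind forecast that the transition state would be central holds: the transition state is central.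

Which pair of frontier orbitals stands closer, and which way does charge travel? The gap from the HOMO of partner A to the LUMO of partner B at B3LYP-D3(BJ)/def2-SVP, 4.4 eV, is smaller than the gap from the HOMO of partner B to the LUMO of partner A at B3LYP-D3(BJ)/def2-SVP, 5.6 eV. Partner A has given up 0.07 e of charge at the transition state, and partner B has taken up 0.07 e of charge at the transition state.

What does it cost to bring the partners into this shape, and what comes back? Barriers are counted from the separated molecules; unless something else is named they are given in enthalpy, in the gas phase, at ωB97M-V/def2-TZVP//B3LYP-D3(BJ)/def2-SVP. The electronic distortion energy of partner B at B3LYP-D3(BJ)/def2-SVP in the gas phase, 14.6 kcal/mol, is smaller than that of partner A, 21.9 kcal/mol. The 21.9 kcal/mol of electronic energy to distort partner A, the 14.6 kcal/mol of electronic energy to distort partner B and the electronic interaction energy of -25.1 kcal/mol between them add up to the barrier of 11.4 kcal/mol in electronic energy above the separated molecules at B3LYP-D3(BJ)/def2-SVP in the gas phase.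

How much does the whole step release? Between the two sides, the calculation arrives at a -29.1 kcal/mol reaction energy in enthalpy between the separate, relaxed molecules of the two sides at ωB97M-V/def2-TZVP//B3LYP-D3(BJ)/def2-SVP in the gas phase.

That leaves the climb from the separated molecules. The barrier in enthalpy above the separated molecules in the gas phase, always with the saddle point and the minima on both sides as optimised at B3LYP-D3(BJ)/def2-SVP, comes to 12.1 kcal/mol at B3LYP-D3(BJ)/def2-SVP, 13.6 kcal/mol at M06-2X/6-311+G(d,p), 14.0 kcal/mol at PBE0-D3(BJ)/def2-TZVP, 20.6 kcal/mol at ωB97X-D/def2-TZVP and 17.0 kcal/mol at ωB97M-V/def2-TZVP. The blind forecast of 24.0 kcal/mol for the barrier in enthalpy above the separated molecules at ωB97M-V/def2-TZVP//B3LYP-D3(BJ)/def2-SVP in the gas phase was 7.0 kcal/mol too high.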